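`NC(=O)[C:4]1=[CH:1][CH2:2][CH2:6]1>>NC(=O)[C:4]([CH:1]=[CH2:2])=[CH2:6]`

`O=C(C(F)(F)F)[C:4]1=[CH:1][CH2:2][CH2:6]1>>O=C(C(F)(F)F)[C:4]([CH:1]=[CH2:2])=[CH2:6]`

The pair shown is made of two reactions of a single class: from left to right as drawn, an electrocyclic ring opening of a cyclobutene each time.

The single change between the two structures is the group on C4: a carbamoyl group in the carbamoyl member, a trifluoroacetyl group in the trifluoroacetyl member. In each, the carbonyl carbon of that group is bonded to C4; besides its oxygen, this carbon bears an amino group in the carbamoyl member and a trifluoromethyl group in the trifluoroacetyl member. On the left-hand side of each reaction stands a four-membered ring of C4, C1, C2 and C6, with a double bond between C4 and C1 and with C2 and C6 as methylene carbons. On the right-hand side stands an open-chain diene, branched at C4, with C2 and C6 as its two methylene ends. In both reactions C2-C6 breaks, which opens the ring. C1-C4 drops to a single bond. C2-C1 rises to a double bond, and C4-C6 rises to a double bond. The changed group stands on C4 on both sides, so it sits on an atom whose bonds change. C1 and C6 are next to that atom, and C2 lies further off.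

The four reaction energies are electronic energies, computed at B3LYP-D3(BJ)/def2-SVP; lower means more negative or less positive, and a lower member is named only where the two differ by more than 1.0 kcal/mol; one definition serves both members: right-hand side less left-hand side, taken between the reactant and the product, each at its lowest located minimum; structures are not part of the comparison: reactants and products are the gas-phase ones in both media.

The carbamoyl member's reaction energy in the gas phase amounts to -8.2 kcal/mol, the trifluoroacetyl member's to -4.3 kcal/mol, so that the carbamoyl member lies 3.9 kcal/mol lower.

In a conductor-like polarizable continuum model of toluene, -7.9 kcal/mol is computed as the reaction energy of the carbamoyl member, -4.1 kcal/mol as that of the trifluoroacetyl member; the two differ by 3.8 kcal/mol, with the carbamoyl member the lower.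

Subtracting the carbamoyl member's reaction energy from the trifluoroacetyl member's gives the energy of a formal exchange: the trifluoroacetyl member's reaction forwards, the carbamoyl member's backwards.

On going from the gas phase to the conductor-like model of toluene the reaction energy of the carbamoyl member shifts by +0.3 kcal/mol, the one of the trifluoroacetyl member by +0.2 kcal/mol: the difference goes from +3.9 kcal/mol to +3.8 kcal/mol, a change of 0.1 kcal/mol.

In this class, where 177 pairs of 120 reactions are counted, one reaction energy shifts by 0.4 kcal/mol and a pair's difference by 0.2 kcal/mol (median sizes); in eight pairs out of ten the difference changes by 0.4 kcal/mol at most; of 114 pairs with a lower member in the gas phase, that member is still the lower in the conductor-like model of toluene in 108, the other one in none, and the call is too close in 6; that count includes this pair.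

Given a further pair from this class, the difference in the gas phase serves as the estimate in the conductor-like model of toluene, to within 0.4 kcal/mol eight times out of ten; of the 114 ranked pairs the ranking survives in 108; the 0.2 kcal/mol of a difference compares with 0.4 kcal/mol for a reaction energy on its own: at least double; the accuracy of the continuum model is not what these counts test.

For this pair the rule is off by 0.1 kcal/mol, a miss within the 0.4 kcal/mol that covers eight pairs in ten; in the gas phase as in the conductor-like model of toluene, the lower reaction energy belongs to the carbamoyl member.

How often such an estimate holds was counted on some computed cases of the class; for further cases it may hold less often.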